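`FC(F)(F)[C:8]#[N+:3][O-:7].CN(c1ccccc1)[C:5]#[N:4]`

I need C8-N4 and O7-C5 to form in `FC(F)(F)[C:8]#[N+:3][O-:7].CN(c1ccccc1)[C:5]#[N:4]>>CN(c1ccccc1)[c:5]1[o:7][n:3][c:8](C(F)(F)F)[n:4]1`. As drawn, from left to right, this step is a 1,3-dipolar cycloaddition of a nitrile oxide to a nitrile. Partner A is `[O-:7][N+:3]#[C:8]C(F)(F)F`, which bears N3, O7 and C8, and partner B is `CN([C:5]#[N:4])c1ccccc1`, which bears N4 and C5.

N3 stands between C8 and O7, so C8 and O7 are the two ends that reach out to partner B. In partner B, C5 and N4 are the two atoms of the cyano group. C8 meets N4 and O7 meets C5, so the product carries a five-membered ring. No bond breaks as drawn. C8-N3 and N4-C5 are each drawn triple on the left and stand as ring bonds on the right. Partner A has formal charges, plus on N3 and minus on O7, and the product has none. The trifluoromethyl group sits on C8. C5 carries the nitrogen with its methyl and phenyl groups.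

Now my questions. Do the two new bonds arise in one passage over one saddle point? What does that saddle point look like? Which partner gives electrons? What does it cost to bend each partner into shape?

I start with the path. The path has a single stage, with a single imaginary frequency of 419i cm-1. I go to the geometry next. The reacting atoms form a ring of five atoms at the saddle point. The transition state has lengths of 1.93 Å for C8-N4 and 2.67 Å for O7-C5 at the transition state. The finished ring has C8-N4 measuring 1.36 Å at the product end of the path and O7-C5 measuring 1.35 Å.

Lengths alone leave me short of a position on the path, so I turn to bond orders. Bond orders are Wiberg bond orders in the IAO basis and charges are IAO charges, at B3LYP-D3(BJ)/def2-SVP. The forming bonds show a C8-N4 bond order of 0.35 at the transition state and an O7-C5 bond order of 0.12. The bonds already present show a C8-N3 bond order of 2.08, an N4-C5 bond order of 2.47 and an N3-O7 bond order of 1.40. How far has each new bond come? C8-N4 has made 28% of its change in bond order, and O7-C5 has made 11% of its change in bond order. On average the two forming bonds stand at 20% of their change in bond order, and the saddle point is early. Along the path O7-C5 lags behind C8-N4.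

On to the electrons. Partner B has given up 0.11 e of charge at the transition state, and partner A has taken up 0.11 e of charge at the transition state. I check C8 and N4, one atom from each partner. For the nitrogen end I set N4 with a charge of -0.32 e at the reactant end of the path beside N4 with a charge of -0.28 e at the transition state. For the carbon end I set C8 with a charge of -0.06 e at the reactant end of the path beside C8 with a charge of 0.04 e at the transition state.

Now the energies. Energies are given in free energy (harmonic, 1 M) at M06-2X/def2-TZVP//B3LYP-D3(BJ)/def2-SVP in the gas phase, unless something else is named, and a barrier is counted from the complex of the two partners. What does the bending cost, and what comes back from the contact of the bent partners? The 18.2 kcal/mol of electronic energy to distort partner A, the 2.4 kcal/mol of electronic energy to distort partner B and the electronic interaction energy of -12.5 kcal/mol between them add up to the barrier of 8.1 kcal/mol in electronic energy above the separated molecules at B3LYP-D3(BJ)/def2-SVP in the gas phase.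

How high is the climb from the complex? The step has to clear a barrier in free energy (harmonic, 1 M) above the complex of the two partners at M06-2X/def2-TZVP//B3LYP-D3(BJ)/def2-SVP in the gas phase that comes to 21.2 kcal/mol.

Where does the step end? It ends at the closed ring, with a -53.0 kcal/mol reaction energy in free energy (harmonic, 1 M) between the minima at the two ends of the path at M06-2X/def2-TZVP//B3LYP-D3(BJ)/def2-SVP in the gas phase.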